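Start with what sits on the reacting atoms in `COC/[C:8]([CH-:2][N+:1]#[C:7]C)=[N:9]\C>>COC[c:8]1[cH:2][n:1][c:7](C)[n:9]1C`. The step drawn here, read from left to right, is a ring closure of a C-imidoyl nitrile ylide to an imidazole. The reactant is an open chain of five reacting atoms in a row: N9, C8, C2, N1 and C7. At one end stands C7, which carries a methyl group and is joined to N1 by a triple bond. N1 carries the formal positive charge and has no substituent of its own; its two neighbours are C7 and C2. C2 carries one hydrogen and the formal negative charge, so the two charges stand on neighbouring atoms and the molecule as a whole is neutral. C2 is joined by a single bond to C8, and C8 carries the methoxymethyl group, a methylene linked through oxygen to a methyl. The ether oxygen stands one carbon away from C8 and takes no part in the bond changes. C8 is joined by a double bond to N9, the other end of the chain, and N9 carries a methyl group. In the reactant, N9 and C7 have no bond between them.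

The new bond is C7-N9, which forms between the two ends of the chain. No bond breaks and no hydrogen moves. C8-N9 drops to a single bond, C2-C8 rises to a double bond, and C7-N1 drops from a triple to a double bond. The product, `COC[c:8]1[cH:2][n:1][c:7](C)[n:9]1C`, is a five-membered ring with no formal charges. Its ring nitrogen N9 now bears the methyl group and two ring bonds, while N1 remains free of any substituent.

Both barriers are electronic energies in the gas phase, counted from the reactant at its lowest located minimum, on geometries from B3LYP-D3(BJ)/def2-SVP. At B3LYP/def2-SVP this step's barrier is 3.1 kcal/mol, at B3LYP-D3(BJ)/def2-SVP 1.5 kcal/mol: a move by -1.6 kcal/mol. Of its class 40 steps are computed alike: for them that move has a median of -0.9 kcal/mol, and eight of ten lie between -1.3 kcal/mol and 0.0 kcal/mol: this step lies under the lower end of that span. The barrier at B3LYP/def2-SVP with the class's median added came within 0.9 kcal/mol of the barrier at B3LYP-D3(BJ)/def2-SVP in eight of ten or more of these steps: allow for as much on a next step of the class. This step's own sum, 2.2 kcal/mol, misses its barrier at B3LYP-D3(BJ)/def2-SVP by 0.7 kcal/mol: within the allowance; that allowance is the span's longer side: a step can lie beyond the nearer end of the span and within the allowance; with nothing added the two barriers lie 1.6 kcal/mol apart; this step is one of the 40 steps counted.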